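I begin with the rings of compound P, `CC(C)n1cc([C:2]([C:7]([NH:6][c:1]2nc(OC)sn2)=[O:3])=[O:4])c2ccccc21`. A thiadiazole carrying a methoxy group stands at one end. An indole with an isopropyl group on its ring nitrogen stands at the other. A chain joins them: C1 of the thiadiazole, then N6, C7 and C2, then a ring carbon of the indole. N6 carries H6, C7 carries O3, and C2 carries O4.

Now compound Q, `[c:15]1([n:14]nc(CC)s1)[NH:10][C:8]([c:9]1[n:11]nn(-c2ccc(C)cc2)c1N)=[O:12]`. Again I find a thiadiazole, this time with an ethyl group. Its partner is a triazole, with a tolyl group on a ring nitrogen. An amino group sits on the ring carbon beside C9, and N11 lies on the other side of C9. N10 joins C15 of the thiadiazole to C8, and C8 joins C9 of the triazole. N10 carries H10, and C8 carries O12.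

I compare the moving parts. In each the step is a turn about the carbon-nitrogen bond of an N-aryl amide. I need numbers for each. The source of both energies and geometries is a neural network potential, OrbMol v2. In both, the amide nitrogen holds a hydrogen and a thiadiazole carbon. The differences begin one atom out. C7 holds another carbonyl carbon, whereas C8 holds a triazole carbon. C1 lies between ring nitrogens, whereas C15 lies between N14 and the ring sulfur.

I take compound P first. In the form it leaves C1 of compound P stands on the side of O3, and in the form it reaches H6 does. C7-N6 of compound P goes from 1.36 Å in the form it leaves to 1.44 Å in the transition structure and to 1.37 Å in the form it reaches. H6···O4 of compound P is 2.1 Å in the form it leaves, 2.5 Å at the saddle point and 3.8 Å in the form it reaches. A turn about C1-N6 of compound P comes with the motion. A turn about C7-C2 of compound P comes with the motion. Numbers mean gas-phase electronic energy, measured from the first minimum. The energy profile gives a 14.4 kcal/mol barrier for compound P. Each barrier comes from one starting conformer only. The step of compound P ends 1.8 kcal/mol above its start.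

I turn to the other amide. C15 and H10 of compound Q trade places: C15 is on the side of O12 in the form it leaves, H10 in the form it reaches. In the form it leaves the torsion O12-C8-N10-H10 of compound Q is about 180°, at the transition state 68°, in the form it reaches about 0°. At the transition state the dihedral angle O12-C8-N10-C15 of compound Q comes to -63°; it is about 0° in the form it leaves and about -155° in the form it reaches. At the transition state C15 and H10 of compound Q straddle the carbonyl plane and lean toward O12. C8-N10 of compound Q goes from 1.36 Å in the form it leaves to 1.44 Å in the transition structure and to 1.38 Å in the form it reaches. The sum of the three bond angles at N10 of compound Q moves from 360° through about 340° in the transition state to 357°. C8-O12 of compound Q moves from 1.23 Å through 1.21 Å at the transition state to 1.23 Å. In the form it leaves the departure from flat about C15-N10 of compound Q is about 0°, at the transition state about 40°, in the form it reaches about 20°. The group joined through C15-N10 of compound Q turns as well. The tilt about C8-C9, counted from flat, of compound Q goes from about 5° in the form it leaves to about 5° at the transition state and to about 10° in the form it reaches. Here I find a 20.0 kcal/mol barrier for compound Q. The step of compound Q ends 9.8 kcal/mol above its start. From the top I also read a barrier of 10.2 kcal/mol for the way back of compound Q. OrbMol v2 stands in for ωB97M-V/def2-TZVPD.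

I set the barriers side by side. From compound P to compound Q the barrier goes up by 5.6 kcal/mol. I look past the axis to the ring ends. The molecules differ in more than the groups next to the axis. I note the limit of my search. Each molecule has a single computed saddle point here, and others may exist.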